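I start with what is drawn: `C[C:1](=O)[O:6]/[C:4](C)=[CH:9]\[C:8](C)=[N:2]\C1CC1>>C[C:1](=O)[N:2](C1CC1)/[C:8](C)=[CH:9]\[C:4](C)=[O:6]`. An acetyl group sits on O6 through its carbon C1. O6 sits on C4, and C4 also carries a methyl group. C4 is double-bonded to C9. C9 is joined to C8, which carries a methyl group and is double-bonded to the imine nitrogen N2. N2 carries a cyclopropyl ring. On the right, the acetyl group sits on N2 and O6 is a ketone oxygen on C4.

The step drawn here, read from left to right, is a 1,5-shift of an acyl group from oxygen to nitrogen.

So N2-C1 forms and O6-C1 breaks. C8-C9 rises to a double bond, and so does C4-O6. N2-C8 drops to a single bond, and so does C9-C4.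

Before any number, I hear out a forecaster who saw only the structures. The forecaster pictured the lone pair of N2 attacking C1. It reasoned that an imine nitrogen was only a modest nucleophile. It argued that no proton relay was there to help. It thought that the methyl and cyclopropyl groups would hinder the forming bond. For the energy of the whole step, the forecaster expected a clearly downhill reaction. It reasoned that turning an ester into an amide would release energy. It thought that forming the carbonyl at C4 would release energy too. It assumed that the nitrogen lone pair would delocalize toward that carbonyl.

Time to commit to numbers. The level is ωB97M-V/def2-TZVP//B3LYP-D3(BJ)/def2-SVP in the gas phase and the energies are given in electronic energy, unless something else is named; a barrier is counted from the reactant at its lowest located minimum. The calculation finds a barrier of 9.6 kcal/mol in electronic energy above the reactant at its lowest located minimum at ωB97M-V/def2-TZVP//B3LYP-D3(BJ)/def2-SVP in the gas phase. The blind forecast of 27.0 kcal/mol for the barrier in electronic energy above the reactant at its lowest located minimum at ωB97M-V/def2-TZVP//B3LYP-D3(BJ)/def2-SVP in the gas phase was 17.4 kcal/mol too high.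

That is the bare electronic energy, and I now go through the other kinds in turn. Zero-point energy is the vibrational energy that a molecule keeps even at absolute zero. With that term I get a barrier of 9.6 kcal/mol in electronic energy with zero-point energy above the reactant at its lowest located minimum at ωB97M-V/def2-TZVP//B3LYP-D3(BJ)/def2-SVP in the gas phase. Enthalpy is next, and I write down a barrier of 8.8 kcal/mol in enthalpy above the reactant at its lowest located minimum at ωB97M-V/def2-TZVP//B3LYP-D3(BJ)/def2-SVP in the gas phase. Then comes free energy, with a barrier of 11.3 kcal/mol in free energy (harmonic, 1 atm) above the reactant at its lowest located minimum at ωB97M-V/def2-TZVP//B3LYP-D3(BJ)/def2-SVP in the gas phase. Going from electronic energy to free energy (harmonic, 1 atm) at B3LYP-D3(BJ)/def2-SVP in the gas phase raises the barrier, counted from the reactant at its lowest located minimum, by 1.7 kcal/mol. Now I change the standard state and note a barrier of 11.3 kcal/mol in free energy (harmonic, 1 M) above the reactant at its lowest located minimum at ωB97M-V/def2-TZVP//B3LYP-D3(BJ)/def2-SVP in the gas phase. The low modes are the next thing to treat, and here I have a barrier of 10.7 kcal/mol in free energy (low modes after Grimme, 1 atm) above the reactant at its lowest located minimum at ωB97M-V/def2-TZVP//B3LYP-D3(BJ)/def2-SVP in the gas phase. With both changes I arrive at a barrier of 10.7 kcal/mol in free energy (low modes after Grimme, 1 M) above the reactant at its lowest located minimum at ωB97M-V/def2-TZVP//B3LYP-D3(BJ)/def2-SVP in the gas phase.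

Where does the count begin? One molecule reacts here, and its path has an end of its own. That zero gives a barrier of 9.6 kcal/mol in electronic energy above the minimum at the reactant end of the path at ωB97M-V/def2-TZVP//B3LYP-D3(BJ)/def2-SVP in the gas phase.

Last, I ask where the step leads. The calculation gives a reaction energy in electronic energy between the minima at the two ends of the path at ωB97M-V/def2-TZVP//B3LYP-D3(BJ)/def2-SVP in the gas phase that comes to -8.8 kcal/mol. I also have a reaction energy in electronic energy between the minima at the two ends of the path at B3LYP-D3(BJ)/def2-SVP in the gas phase that comes to -9.2 kcal/mol. I note a reaction energy in electronic energy between the separate, relaxed molecules of the two sides at ωB97M-V/def2-TZVP//B3LYP-D3(BJ)/def2-SVP in the gas phase that comes to -9.8 kcal/mol. The blind forecast of -17.0 kcal/mol for the reaction energy in electronic energy between the separate, relaxed molecules of the two sides at ωB97M-V/def2-TZVP//B3LYP-D3(BJ)/def2-SVP in the gas phase was 7.2 kcal/mol too low.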